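Look at the drawn step and read its groups: `O=C1C[C@H](c2ccc(-c3ccccc3)cc2)Sc2ccccc2N1C(=O)[CH:6]=[CH2:7].C[N:5](C)[CH2:4]>>C[N:5](C)[CH2:4][CH2:7][CH:6]C(=O)N1C(=O)C[C@H](c2ccc(-c3ccccc3)cc2)Sc2ccccc21`. C7 is the methylene end of a double bond to C6, and it carries only hydrogens. C6 bears a carbonyl group, and that carbonyl sits on a ring nitrogen, which also carries a second carbonyl group inside the ring. On the other side, C4 is the radical carbon, and it is bonded to N5, which bears two methyl groups. As drawn, the step is an addition of a carbon radical to the methylene end of an alkene that bears a carbonyl group. The calculation used OrbMol v2, a neural network potential.

What has to change? C7-C4 forms as a new bond, and C7-C6 drops to a single bond. Nothing breaks as drawn, and in the product the radical centre stands on C6, beside the carbonyl group. So three questions are open. How far apart are C7 and C4 at the transition state? How long is C7-C6 there? And what does N5-C4, drawn single on both sides, do?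

Take the forming bond: you find C7-C4 measuring 2.66 Å at the transition state, against C7-C4 measuring 1.56 Å at the product end of the path. And the double bond? Here you have C7-C6 measuring 1.32 Å at the reactant end of the path, then C7-C6 measuring 1.34 Å at the transition state and C7-C6 measuring 1.48 Å at the product end of the path. Now the bond to nitrogen: you read N5-C4 measuring 1.37 Å at the reactant end of the path, then N5-C4 measuring 1.37 Å at the transition state and N5-C4 measuring 1.45 Å at the product end of the path.

How high is the climb? For the energies, the zero is the separated molecules, the scale gas-phase free energy (Grimme, 1 atm), save where noted. The calculation finds a barrier of 8.8 kcal/mol. Only one starting conformer was followed. And where does the step finish? The balance of the step is a -11.6 kcal/mol reaction energy, between the separate, relaxed molecules of the two sides. For this class the separated reactants are raised by four tenths of a kcal/mol to match DFT. The potential was fitted to ωB97M-V/def2-TZVPD.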